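`CCC[N:6]([C:3](C)=[O:7])[Si:4](C)(C)C`

I start with what is drawn. N6 carries a propyl chain, a trimethylsilyl group and the carbonyl carbon C3. C3 bears a methyl group and a double bond to O7. Si4 sits on N6 and bears three methyl groups. Here is the step: `CCC[N:6]([C:3](C)=[O:7])[Si:4](C)(C)C>>CCC/[N:6]=[C:3](\C)[O:7][Si:4](C)(C)C`.

The step drawn here, read from left to right, is a 1,3-shift of a silyl group from nitrogen to oxygen.

I read off the changes. Si4-O7 forms and Si4-N6 breaks. In the same step, N6-C3 rises to a double bond and C3-O7 drops to a single bond.

What should the climb cost? The forecaster pictured silicon bonded to N6 and O7 at once. It reasoned that silicon tolerates this kind of pentacoordinate arrangement. O7 should already carry partial negative charge from the amide, and the Si4-N6 bond should be weakened by competition for the nitrogen lone pair. Both effects should lower the barrier. Partial loss of amide conjugation during the shift should push it back up.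

And the end point? The forecaster argued that the silicon-oxygen bond is stronger than the silicon-nitrogen bond, which should favour the product. It reasoned that the carbon-oxygen double bond of the amide is stronger than the carbon-nitrogen double bond of the imidate, and that this should pull the other way. It concluded that the product should lie below the reactant.

Time for an energy. What follows is electronic energy at ωB97M-V/def2-TZVP on geometries from B3LYP-D3(BJ)/def2-SVP in the gas phase wherever nothing else is named, with each barrier counted from the reactant at its lowest located minimum.

The climb to the saddle point comes out as a 15.8 kcal/mol barrier in electronic energy above the reactant at its lowest located minimum at ωB97M-V/def2-TZVP//B3LYP-D3(BJ)/def2-SVP in the gas phase. The blind forecast of 22.0 kcal/mol for the barrier in electronic energy above the reactant at its lowest located minimum at ωB97M-V/def2-TZVP//B3LYP-D3(BJ)/def2-SVP in the gas phase was 6.2 kcal/mol too high.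

I go on term by term. Zero-point energy is the first stop, and the calculation has a 15.0 kcal/mol barrier in electronic energy with zero-point energy above the reactant at its lowest located minimum at ωB97M-V/def2-TZVP//B3LYP-D3(BJ)/def2-SVP in the gas phase. Enthalpy comes next, with a 14.8 kcal/mol barrier in enthalpy above the reactant at its lowest located minimum at ωB97M-V/def2-TZVP//B3LYP-D3(BJ)/def2-SVP in the gas phase. Free energy is my third stop, where I find a 15.0 kcal/mol barrier in free energy (harmonic, 1 atm) above the reactant at its lowest located minimum at ωB97M-V/def2-TZVP//B3LYP-D3(BJ)/def2-SVP in the gas phase. Going from electronic energy to free energy (harmonic, 1 atm) at B3LYP-D3(BJ)/def2-SVP in the gas phase moves the barrier, counted from the reactant at its lowest located minimum, by 0.8 kcal/mol, which counts as about the same. The other standard state comes with a 15.0 kcal/mol barrier in free energy (harmonic, 1 M) above the reactant at its lowest located minimum at ωB97M-V/def2-TZVP//B3LYP-D3(BJ)/def2-SVP in the gas phase.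

Now the soft vibrations. The treatment of low modes after Grimme gives each vibration an entropy between that of a harmonic oscillator and that of a free rotor, closer to the rotor the softer the vibration, while zero-point energy and enthalpy stay harmonic. That treatment brings a 15.2 kcal/mol barrier in free energy (low modes after Grimme, 1 atm) above the reactant at its lowest located minimum at ωB97M-V/def2-TZVP//B3LYP-D3(BJ)/def2-SVP in the gas phase. At the other standard state it brings a 15.2 kcal/mol barrier in free energy (low modes after Grimme, 1 M) above the reactant at its lowest located minimum at ωB97M-V/def2-TZVP//B3LYP-D3(BJ)/def2-SVP in the gas phase.

Next, the starting point of the count. I take the end of the path itself as a second zero, and there I have a 15.8 kcal/mol barrier in electronic energy above the minimum at the reactant end of the path at ωB97M-V/def2-TZVP//B3LYP-D3(BJ)/def2-SVP in the gas phase.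

Where does the step lead? The calculation finds a reaction energy in electronic energy between the minima at the two ends of the path at ωB97M-V/def2-TZVP//B3LYP-D3(BJ)/def2-SVP in the gas phase that comes to 3.2 kcal/mol. I also have a reaction energy in electronic energy between the minima at the two ends of the path at B3LYP-D3(BJ)/def2-SVP in the gas phase that comes to 4.7 kcal/mol. My final figure is a reaction energy in electronic energy between the separate, relaxed molecules of the two sides at ωB97M-V/def2-TZVP//B3LYP-D3(BJ)/def2-SVP in the gas phase that comes to 2.6 kcal/mol. The blind forecast of -4.0 kcal/mol for the reaction energy in electronic energy between the separate, relaxed molecules of the two sides at ωB97M-V/def2-TZVP//B3LYP-D3(BJ)/def2-SVP in the gas phase was 6.6 kcal/mol too low.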